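Which bonds have to be made here, and which have to be broken? You read that off the reaction as drawn: `O=c1o[cH:3][c:7](-c2ccccc2)[cH:6][cH:9]1.Cl[C:1]#[CH:8]>>O=C1O[C@H:3]2[C:7](c3ccccc3)=[CH:6][C@@H:9]1[C:1](Cl)=[CH:8]2`. As drawn, from left to right, this step is a Diels-Alder reaction of a 2-pyrone with an alkyne.

Two bonds form, C9-C1 and C3-C8, and you find no bond that breaks outright. Four further bonds change their order, and we come to them in a moment.

What does each molecule bring? The pyrone is a six-membered ring of five carbons and one oxygen. Walk round it from the ring oxygen and you meet C3, C7, C6, C9 and then the carbonyl carbon, which closes the ring back to that oxygen. C3 bears a hydrogen and is bonded to the ring oxygen. C7 bears a phenyl group. C6 bears a hydrogen. C9 bears a hydrogen and is bonded to the carbonyl carbon. Drawn with localised bonds, the ring has two double bonds, C3-C7 and C9-C6, with a single bond between them, and these four carbons are the diene. The alkyne is chloroacetylene: C1 bears the chlorine, C8 bears a hydrogen, and C1-C8 is the triple bond.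

How do the ends pair up? C9, the diene end beside the carbonyl carbon, takes C1, the carbon with the chlorine. C3, the diene end beside the ring oxygen, takes C8.

And the other bonds? C7-C3 drops to a single bond. C9-C6 drops to a single bond. C6-C7 rises to a double bond. C1-C8 drops to a double bond.

What is new in the product? You now have a bridged bicyclic lactone. C3 and C9 are its bridgeheads, each with four single bonds, and three bridges join them: the ester link through the ring oxygen and the carbonyl carbon, the double bond C6-C7 with the phenyl group on C7, and the double bond C1-C8 with the chlorine on C1.

In this class two molecules meet at the saddle point; level, geometries and harmonic frequencies: B3LYP-D3(BJ)/def2-SVP; ideal gases, 298.15 K, 1 atm each; barriers count from the separated molecules. A Gibbs free energy of activation adds to the electronic barrier the changes in zero-point energy, thermal enthalpy and, times minus the temperature, entropy. The barrier goes from 18.1 kcal/mol in electronic energy to 29.9 kcal/mol in free energy: by +11.8 kcal/mol. Two molecules become one unit at the saddle point, so free motion turns into vibration: the entropy term alone comes to +11.9 kcal/mol. Over 157 counted reactions of the class: a median of +13.5 kcal/mol, +12.4 kcal/mol to +14.8 kcal/mol for four in five; here it lies under that range. Adding 13.5 kcal/mol to the electronic barrier of each of these reactions gave the one in free energy to within 1.3 kcal/mol in at least four cases in five: the margin to keep. This reaction's own sum, 31.6 kcal/mol, misses the computed 29.9 kcal/mol by 1.7 kcal/mol: outside the margin.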